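The forecaster's first thought went to the hydroxyl oxygen in this reaction: `c1(ccccc1)-n1cc2[C@@](C)(CC(c2c1C[OH:1])(C)C)C(N)=O.c1[n+:2](ccc(N(C)C)c1)[C:5](=O)C.[O-:6]C(C(C)C)=O>>c1(c2c(cn1-c1ccccc1)[C@@](C)(CC2(C)C)C(N)=O)C[O:1][C:5](=O)C.O=C([OH:6])C(C)C.c1[n:2]ccc(c1)N(C)C`. The step is an acyl transfer from an acyl pyridinium ion to an alcohol, with a carboxylate taking the proton. The forecaster saw the structures, the bonds that change, the method and what was asked, but no number. The substrate is a hydroxymethyl pyrrole with a phenyl group on nitrogen, and a five-membered carbocycle fused to the pyrrole bears a gem-dimethyl carbon, a methyl group and a primary amide. O1-C5 and H1-O6 form, and C5-N2 and O1-H1 break.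

The forecaster reasoned that O1 should attack the activated carbonyl carbon C5. The isobutyrate should take up H1 as a general base. The reactants should form a tightly bound ion pair in the gas phase, with the carboxylate near the cationic acyl pyridinium. The forecaster pictured one concerted but asynchronous event. The strong basicity of the carboxylate in the gas phase should make proton removal run ahead of carbon-oxygen bond formation or alongside it. The forecaster reasoned that the cost of the barrier should come mainly from pyramidalising the carbonyl carbon and from partly giving up the ion-pair attraction. The forecaster judged that the neighbouring gem-dimethyl ring should add little. At the transition state, O1-C5 should be clearly longer than a normal single bond. O1-H1 should be substantially stretched, with the proton moving toward O6.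

The neural network potential OrbMol v2 gave energies and geometries. The potential was fitted to ωB97M-V/def2-TZVPD. A small network taught on similar steps at the potential's target DFT level corrected each electronic energy. Energies are gas-phase electronic energy, counted from the path's first minimum; in that minimum the molecules lie together as a single complex. The step as a whole comes with a -16.3 kcal/mol reaction energy from one end of the path to the other, where the products stay together as one complex. For the climb, the computation finds an 11.5 kcal/mol barrier. The blind guess of 10.0 kcal/mol for the barrier turned out 1.5 kcal/mol too low. A single conformer and arrangement of the partners was followed, and a lower one may exist.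

Now the geometry. Bond orders are of Wiberg's kind, by GFN2-xTB. The bond to the ring nitrogen appears as C5-N2 at 1.45 Å at the path's start. Across from it lies C5-N2 at 1.53 Å in the transition state and C5-N2 with a bond order of 0.82. On the carboxylate oxygen, the computation shows H1-O6 at 1.31 Å at the saddle point and H1-O6 with a bond order of 0.32. The acid formed carries H1-O6 measuring 0.98 Å in the path's last minimum. For the forming carbon-oxygen bond, the optimised structure shows O1-C5 of length 1.92 Å at the transition state; the forecast of 1.70 Å for O1-C5 turned out 0.22 Å too short. Alongside stands O1-C5 with a bond order of 0.34. Next comes O1-C5 at 1.36 Å at the path's end. Then comes the hydroxyl bond, with O1-H1 of length 1.01 Å at the reactant end. Opposite stands O1-H1 with a bond order of 0.51 at the saddle. Beside it is O1-H1 at 1.12 Å at the saddle, and the forecast of 1.18 Å for O1-H1 turned out 0.06 Å too long. The electronic energies include no zero-point energy, while a hydrogen moves in this step. At the end of this path the pyridine has left the carbon; a shallow tetrahedral adduct on the way is not ruled out at the reference level.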